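Which ring of atoms holds the change? In `O=[CH:3][C@@H:9](O)[C:7](=O)[OH:5]>>O=[C:7]=[CH:9]O.O=[CH:3][OH:5]` the reacting atoms form, at the saddle point, a ring of four atoms: C3, C9, C7 and O5. Sorted by what happens to the bonds, this step stands with steps that start from one molecule, from two public data sets, recomputed at one level, in which likewise a carbon-oxygen bond forms, a carbon-carbon bond breaks, a carbon-oxygen bond breaks and a carbon-carbon single bond becomes a double bond. In the steps of one class the same bonds change and the same ones share an atom; the members have at most 10 non-hydrogen atoms.

What is the starting molecule? It is an open chain of three carbons. C3 is an aldehyde carbon, with a double bond to its oxygen and one hydrogen. C9, in the middle of the chain, is a stereocentre that bears a hydroxyl group and one hydrogen. C7 ends the chain as a carboxylic acid carbon, with a double bond to its oxygen and a single bond to the hydroxyl oxygen O5.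

Which bonds change? C3-O5 forms, between two atoms that C9 and C7 separate in the chain. C9-C3 breaks and C7-O5 breaks. C9-C7 rises to a double bond.

What is new in the products? The step ends in two molecules. In formic acid, C3 now bears O5 as its hydroxyl oxygen. In hydroxyketene, C7 now bears two double bonds and nothing else.

Measured from the minimum at the reactant end of the path, the two barriers share one level, B3LYP-D3(BJ)/def2-SVP in the gas phase, which also gave geometries and harmonic frequencies; in this class one molecule passes through the saddle point. No vibration is ever at rest; what all of them keep at absolute zero is the zero-point energy, and its change enters the barrier. In electronic energy the barrier is 64.5 kcal/mol, with zero-point energy 62.3 kcal/mol: this step's correction comes to -2.2 kcal/mol. Over 325 counted steps of the class: a median correction of -3.1 kcal/mol, -4.3 kcal/mol to -2.0 kcal/mol for four in five; this step's correction lies inside that range. On a further step of the class take 3.1 kcal/mol off the electronic barrier and keep a margin of 1.2 kcal/mol: that held in at least four of five counted steps. Here: 61.4 kcal/mol with the median correction, 62.3 kcal/mol by the calculation: 0.9 kcal/mol apart, inside the margin.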